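Which bonds change in the step `Clc1ccccc1-[n:8]1[n:6][n:4][c:7](-c2ccccc2)[n:2]1>>Clc1ccccc1[N-:8][N+:2]#[C:7]c1ccccc1.[N:6]#[N:4]`, and how high is its barrier?

The step drawn here, read from left to right, is a loss of dinitrogen from a 2-substituted tetrazole to a nitrile imine.

The bonds that have to be broken are C7-N4 and N8-N6, and the drawing makes none between atoms that were apart. The reactant is a five-membered ring of four nitrogens and one carbon, with the atoms in the sequence N8, N6, N4, C7, N2 and a closing link from N2 back to N8. N8 carries a phenyl ring with a chlorine on the carbon ortho to the point of attachment, and C7 carries an unsubstituted phenyl ring. N2 stands between these two substituted ring atoms and bears no group; N6 and N4 bear none either. Breaking C7-N4 and N8-N6 cuts the ring at two places and divides it into two fragments. One fragment holds N6 and N4 and nothing else: it is the dinitrogen, drawn with a triple bond N6-N4. The other fragment is the open chain of the nitrile imine, with the chlorophenyl ring on N8, then N2, then C7 with its phenyl ring. In that chain C7-N2 is drawn as a triple bond, N2 carries a formal positive charge and N8 a formal negative charge, and the reactant is drawn uncharged.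

The zero of every barrier is the reactant at its lowest located minimum; every structure stays as optimised in the gas phase; a solvent model changes the energy alone; one level serves throughout, B3LYP-D3(BJ)/def2-SVP, and the energies are electronic. This step's barrier is 34.4 kcal/mol in the gas phase and 35.9 kcal/mol in a conductor-like polarizable continuum model of toluene; the shift with the change of medium is +1.5 kcal/mol. Across the 274 steps counted in this class, the same change of medium shifts the barrier by +1.7 kcal/mol in the median, and by +0.6 kcal/mol to +2.0 kcal/mol in eight of ten; this step belongs to those counted and lies within that span. With a further step of the class in view, to get the barrier in the conductor-like model of toluene, add 1.7 kcal/mol to the one in the gas phase, plus or minus 1.1 kcal/mol (so far does the span reach from its median); the margin is as wide as the shift scatters in the class and says nothing of a model's accuracy; at 1.1 kcal/mol the margin is over half of the median's 1.7 kcal/mol: the rule says which way the barrier shifts rather than how far. Carried out on this step, the rule gives 34.4 kcal/mol plus 1.7 kcal/mol, that is 36.1 kcal/mol; the barrier computed in the conductor-like model of toluene is 35.9 kcal/mol, and that leaves 0.2 kcal/mol, inside the margin; without the 1.7 kcal/mol of the rule the gap is 1.5 kcal/mol.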